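`C/[N+:2]([CH2-:1])=[CH:7]/C#N.CS[C:4]#[CH:8]`

Let us walk through this one with the structures open in front of you. Two bonds have to be made: C7-C8 forms, and C1-C4 forms. Nothing drawn as a bond is cut outright. Here is the whole reaction with its labels: `C/[N+:2]([CH2-:1])=[CH:7]/C#N.CS[C:4]#[CH:8]>>CS[C:4]1=[CH:8][C@H:7](C#N)[N:2](C)[CH2:1]1`.

Look at the partners. One is `C/[N+:2]([CH2-:1])=[CH:7]/C#N`: a positively charged nitrogen N2 carrying a methyl group, flanked by the methylene carbon C1, which bears the formal negative charge, and by C7, which carries the cyano group. The other is `CS[C:4]#[CH:8]`, an alkyne whose carbon C4 bears the methylthio group while C8 bears only a hydrogen. What do you get when each end of the three-atom unit C1, N2, C7 joins one alkyne carbon? A five-membered ring, `CS[C:4]1=[CH:8][C@H:7](C#N)[N:2](C)[CH2:1]1`. In the drawing of that ring the triple bond of the alkyne has become a double bond, and N2 is a neutral amine nitrogen with single bonds to its three carbon neighbours.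

So what is open? Where along the path does the transition state lie? How high is it? Do the two new bonds each have a stage of their own? And where does each of them reach the midpoint of its change?

You need two conventions to read what comes. On the bonds, bond orders are Wiberg bond orders in the IAO basis. On the energies, unless something else is named, an energy here is an electronic energy at B3LYP-D3(BJ)/def2-SVP in the gas phase, and a barrier is counted from the complex of the two partners.

Now start at the reactant end and keep your eye on the two carbon-carbon gaps between the partners. The computed path shows that at 3% of the stretch of the path in which the bonds change the electronic energy at B3LYP-D3(BJ)/def2-SVP in the gas phase is 2.6 kcal/mol above the complex of the two partners, with C7-C8 at 2.75 Å (bond order 0.07), C1-C4 at 2.75 Å (0.07).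

Where is the top of the hill? Moving on along the path, the transition state comes at 29% of the stretch of the path in which the bonds change. What do the two gaps look like there? In the calculation, at 29% of the stretch of the path in which the bonds change the electronic energy at B3LYP-D3(BJ)/def2-SVP in the gas phase is 5.0 kcal/mol above the complex of the two partners, with C7-C8 at 2.46 Å (bond order 0.22), C1-C4 at 2.43 Å (0.22). How do you classify such a saddle point? Judged by how far the bond changes have come, the transition state is early.

And the height itself? The saddle point stands for a 5.0 kcal/mol barrier in electronic energy above the complex of the two partners at B3LYP-D3(BJ)/def2-SVP in the gas phase. A single-point energy on the same geometry yields a 5.9 kcal/mol barrier in electronic energy above the complex of the two partners at ωB97M-V/def2-TZVP//B3LYP-D3(BJ)/def2-SVP in the gas phase.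

Next, the shape of the journey. Is there any resting place between the partners and the ring? Along the whole course, the path runs in one stage.

Now watch each new bond on its own, past the saddle point. For the bond at the cyano-bearing carbon, C7-C8 reaches half of its change at 52% of the stretch of the path in which the bonds change. For the bond at the methylene carbon, C1-C4 reaches half of its change at 51% of that stretch.

What remains is the product end. Look at the ring once it is closed, at the lengths of the two new bonds and at the energy: at 100% of the stretch of the path in which the bonds change the electronic energy at B3LYP-D3(BJ)/def2-SVP in the gas phase is 54.3 kcal/mol below the complex of the two partners, with C7-C8 at 1.60 Å (bond order 0.94), C1-C4 at 1.57 Å (0.96).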